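`C/[C:8](C1OCCO1)=[S+:9]\[O-:5].C[CH:1]=[CH2:7]`

Two new bonds have to be made here, C8-C1 and O5-C7, and the reaction as drawn is `C/[C:8](C1OCCO1)=[S+:9]\[O-:5].C[CH:1]=[CH2:7]>>C[C@:8]1(C2OCCO2)[S:9][O:5][CH2:7][C@H:1]1C`. As drawn, no bond breaks outright: C8-S9 drops to a single bond and C1-C7 drops to a single bond. As drawn, from left to right, this step is a 1,3-dipolar cycloaddition of a sulfine (a thiocarbonyl oxide) to an alkene.

On the sulfine, C8 carries a methyl group and a ring of five atoms with two oxygens in it, while S9 carries O5, with a positive charge drawn on S9 and a negative one on O5. On the alkene, C1 carries the methyl group and C7 is the methylene end. Join C8 to C1 and O5 to C7, and a new ring of five atoms closes, running C8, S9, O5, C7, C1. The ring with the two oxygens stays as it is.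

The transition state is endo, and its reacting atoms form a ring of five atoms. The saddle point and the minima on both sides were optimised at B3LYP-D3(BJ)/def2-SVP in the gas phase; B3LYP/def2-SVP and M06-2X/def2-TZVP are single points on those geometries. Before I quote a barrier for this step to anyone, I want its level written beside it. How high is the barrier at the level that found the geometry? What do the two single-point levels give? How wide is the gap between those numbers?

Barriers are counted from the separated molecules; unless something else is named they are given in electronic energy, in the gas phase, at B3LYP-D3(BJ)/def2-SVP. The calculation gives this step a 13.4 kcal/mol barrier in electronic energy above the separated molecules at B3LYP-D3(BJ)/def2-SVP in the gas phase. The next figure on my page is a 23.6 kcal/mol barrier in electronic energy above the separated molecules at B3LYP/def2-SVP//B3LYP-D3(BJ)/def2-SVP in the gas phase. Beside those two I write a 24.3 kcal/mol barrier in electronic energy above the separated molecules at M06-2X/def2-TZVP//B3LYP-D3(BJ)/def2-SVP in the gas phase.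

How much energy comes out on the way to the new ring? For the step as a whole there is a -43.3 kcal/mol reaction energy in electronic energy between the separate, relaxed molecules of the two sides at B3LYP-D3(BJ)/def2-SVP in the gas phase. Next to it stands a -34.3 kcal/mol reaction energy in electronic energy between the separate, relaxed molecules of the two sides at B3LYP/def2-SVP//B3LYP-D3(BJ)/def2-SVP in the gas phase. The third entry is a -36.0 kcal/mol reaction energy in electronic energy between the separate, relaxed molecules of the two sides at M06-2X/def2-TZVP//B3LYP-D3(BJ)/def2-SVP in the gas phase.

Now the differences in the barrier, each taken against the level of the geometry. At B3LYP-D3(BJ)/def2-SVP, in electronic energy, the D3(BJ) dispersion term lowers the barrier, counted from the separated molecules, by 10.2 kcal/mol. Going from B3LYP-D3(BJ)/def2-SVP to M06-2X/def2-TZVP//B3LYP-D3(BJ)/def2-SVP, in electronic energy in the gas phase, raises the barrier, counted from the separated molecules, by 10.9 kcal/mol.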